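`COC(=O)c1cccc([C:9]#[N+:2][S-:4])c1.Br[C:3]#[CH:6]`

Let us start with the bonds you have to make and break. Two bonds form, C9-C3 and S4-C6, and as drawn none breaks outright. Here is the whole reaction: `COC(=O)c1cccc([C:9]#[N+:2][S-:4])c1.Br[C:3]#[CH:6]>>COC(=O)c1cccc(-[c:9]2[n:2][s:4][cH:6][c:3]2Br)c1`.

Read the structures with me. On the left you have a benzene ring with two groups in a meta relation: the methyl ester group, and a chain of three atoms, C9, N2 and S4. C9 is joined to the benzene ring and carries a triple bond to N2. N2 has the formal positive charge and S4 the formal negative one. The other partner is an alkyne of two carbons, with bromine on C3 and hydrogen on C6.

Now the right-hand side. C9 is bonded to C3, S4 is bonded to C6, and N2 stays bonded to S4. The new ring of the product has five members. The bromine stays on C3, now next to C9, and the hydrogen stays on C6, now next to S4. C9-N2 and C3-C6 are triple bonds on the left and ring bonds on the right. The ester group is drawn the same on both sides.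

As drawn, from left to right, this step is a 1,3-dipolar cycloaddition of a nitrile sulfide to an alkyne.

Two conventions, so that you can read what comes. What follows is electronic energy at B3LYP-D3(BJ)/def2-SVP in the gas phase wherever nothing else is named, with each barrier counted from the complex of the two partners. The bond orders are of Wiberg's kind, in the IAO basis.

Now walk the path with me from the reactant end. Where does the transition state lie? The transition state lies at 23% of the stretch of the path in which the bonds change. Judged by how far the bond changes have come, the transition state is early. And how do C9-C3 and S4-C6 stand at that point? 23% into the stretch of the path in which the bonds change, the electronic energy at B3LYP-D3(BJ)/def2-SVP in the gas phase stands at 15.7 kcal/mol above the complex of the two partners; C9-C3 is 2.39 Å long (bond order 0.20), S4-C6 is 2.67 Å long (0.25). How high is that climb? It comes out as a 15.7 kcal/mol barrier in electronic energy above the complex of the two partners at B3LYP-D3(BJ)/def2-SVP in the gas phase. Beside it stands a 17.4 kcal/mol barrier in electronic energy above the complex of the two partners at ωB97M-V/def2-TZVP//B3LYP-D3(BJ)/def2-SVP in the gas phase. The path has a single stage.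

Now go on along the path and look again at C9-C3 and S4-C6. 98% into the stretch of the path in which the bonds change, the electronic energy at B3LYP-D3(BJ)/def2-SVP in the gas phase stands at 61.1 kcal/mol below the complex of the two partners; C9-C3 is 1.48 Å long (bond order 1.16), S4-C6 is 1.89 Å long (1.10). Mind you, the point at 98% of that stretch is not the path's end: its energy stands 14.4 kcal/mol above the minimum at the product end of the path. The calculation finds a reaction energy in electronic energy between the minima at the two ends of the path at B3LYP-D3(BJ)/def2-SVP in the gas phase that comes to -75.5 kcal/mol. On the same geometries the more reliable ωB97M-V/def2-TZVP gives this step a reaction energy of -84.5 kcal/mol.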